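Two new bonds have to be made in `C[C:2](=[CH2:3])[C:5](F)=[CH2:7].COC(OC)[CH:8]=[O:9]>>COC(OC)[C@H:8]1[CH2:7][C:5](F)=[C:2](C)[CH2:3][O:9]1`: C7-C8 and C3-O9. No bond has to break outright, and the rest is a reshuffle of the double bonds. C7 and C3 are the two methylene ends of the diene `[CH2:3]=[C:2](C)[C:5](=[CH2:7])F`, with the fluorine on C5 and the methyl group on C2. C8 and O9 are the carbon and oxygen of the aldehyde group in `COC([CH:8]=[O:9])OC`, and C8 also carries the dimethoxymethyl group. C8-O9 drops to a single bond. C7-C5 drops to a single bond, and so does C2-C3. C5-C2 rises to a double bond. The product `COC(OC)[C@H:8]1[CH2:7][C:5](F)=[C:2](C)[CH2:3][O:9]1` is a six-membered ring of O9, C8, C7, C5, C2 and C3, with the fluorine and the methyl group on the new double bond. As drawn, from left to right, this step is a hetero-Diels-Alder reaction of a diene with a heterodienophile.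

The saddle point and the minima on both sides were optimised at B3LYP-D3(BJ)/def2-SVP in the gas phase. At the saddle point the reacting atoms form a ring of six atoms, and the transition state is exo. Now the practical questions. How high is the climb to that saddle point, and what is the energy of the whole reaction? And how far do those two numbers differ from level to level on these structures? Energies are given in electronic energy at B3LYP-D3(BJ)/def2-SVP in the gas phase and a barrier is counted from the separated molecules, unless something else is named. The step has a 14.4 kcal/mol barrier at B3LYP-D3(BJ)/def2-SVP in the gas phase, in electronic energy, above the separated molecules. The whole reaction comes with a -32.9 kcal/mol reaction energy at B3LYP-D3(BJ)/def2-SVP in the gas phase, in electronic energy, between the separate, relaxed molecules of the two sides.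

Each further level is a single point on those structures. What does a change of basis set alone give? The step now has a 19.8 kcal/mol barrier at B3LYP-D3(BJ)/def2-TZVP//B3LYP-D3(BJ)/def2-SVP in the gas phase, in electronic energy, above the separated molecules. The reaction itself stands at a -24.5 kcal/mol reaction energy at B3LYP-D3(BJ)/def2-TZVP//B3LYP-D3(BJ)/def2-SVP in the gas phase, in electronic energy, between the separate, relaxed molecules of the two sides. With B3LYP-D3(BJ)/def2-SVP as the reference, B3LYP-D3(BJ)/def2-TZVP//B3LYP-D3(BJ)/def2-SVP gives a barrier, counted from the separated molecules, that is 5.4 kcal/mol higher, in electronic energy in the gas phase.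

What about a change of functional on that basis set? Here the step shows a 21.7 kcal/mol barrier at M06-2X/def2-TZVP//B3LYP-D3(BJ)/def2-SVP in the gas phase, in electronic energy, above the separated molecules. The reaction itself comes to a -32.2 kcal/mol reaction energy at M06-2X/def2-TZVP//B3LYP-D3(BJ)/def2-SVP in the gas phase, in electronic energy, between the separate, relaxed molecules of the two sides. With B3LYP-D3(BJ)/def2-SVP as the reference, M06-2X/def2-TZVP//B3LYP-D3(BJ)/def2-SVP gives a barrier, counted from the separated molecules, that is 7.3 kcal/mol higher, in electronic energy in the gas phase.

One level remains, with a third basis set. It gives the step a 21.8 kcal/mol barrier at B3LYP/6-31G(d)//B3LYP-D3(BJ)/def2-SVP in the gas phase, in electronic energy, above the separated molecules. For the reaction it has a -25.8 kcal/mol reaction energy at B3LYP/6-31G(d)//B3LYP-D3(BJ)/def2-SVP in the gas phase, in electronic energy, between the separate, relaxed molecules of the two sides. With B3LYP-D3(BJ)/def2-SVP as the reference, B3LYP/6-31G(d)//B3LYP-D3(BJ)/def2-SVP gives a barrier, counted from the separated molecules, that is 7.4 kcal/mol higher, in electronic energy in the gas phase.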